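`C[C:2](=[CH2:6])[CH-:5][N+:4](C1CC1)=[CH2:1]`

The reactant end of the path holds an open chain of five heavy atoms, C1, N4, C5, C2 and C6, with a cyclopropyl group on N4 and a methyl group on C2. C1 is a methylene end joined to N4 by a double bond, and C6 is a second methylene end joined to C2 by a double bond. N4 carries the formal positive charge, C5 carries the formal negative charge, and single bonds link N4 to C5 and C5 to C2. The step as drawn is `C[C:2](=[CH2:6])[CH-:5][N+:4](C1CC1)=[CH2:1]>>C[C:2]1=[CH:5][N:4](C2CC2)[CH2:1][CH2:6]1`. As drawn, from left to right, this step is a 1,5-electrocyclisation of a C-vinyl azomethine ylide.

The product holds a five-membered ring in addition to the three-membered ring of the cyclopropyl group. C1-C6 forms and closes the new ring. Comparing the two sides, C5-C2 rises to a double bond, while N4-C1 drops to a single bond and C2-C6 drops to a single bond. The formal charges on N4 and C5 are absent from the product. Three things remain open: the place of the transition state, its height and the progress of C1-C6 there.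

In what comes, unless the sentence names something else, read every energy as electronic energy at B3LYP-D3(BJ)/def2-SVP in the gas phase and every barrier as measured from the minimum at the reactant end of the path. Bond orders are Wiberg bond orders in the IAO basis and charges are IAO charges. The atoms to watch along the path are the two methylene ends, C1 and C6. How far apart do they stand at the first point of the stretch, and at what energy? At 1% of the stretch of the path in which the bonds change, the electronic energy at B3LYP-D3(BJ)/def2-SVP in the gas phase is 5.2 kcal/mol above the minimum at the reactant end of the path, with C1-C6 at 2.89 Å (bond order 0.21).

Where does the transition state lie? The transition state comes at 36% of the stretch of the path in which the bonds change. How high does the path reach there? The calculation gives a barrier of 9.9 kcal/mol at B3LYP-D3(BJ)/def2-SVP in the gas phase, in electronic energy, above the minimum at the reactant end of the path. Beside it stands a barrier of 9.2 kcal/mol at ωB97M-V/def2-TZVP//B3LYP-D3(BJ)/def2-SVP in the gas phase, in electronic energy, above the minimum at the reactant end of the path. How far has the forming bond C1-C6 come at that point? At the transition state the forming bond stands at 31% of its change in bond order; under 40% counts as early and over 60% as late, so it is early; the per cent of the stretch measures something else, the place on the way. Where along the stretch does C1-C6 reach the midpoint of its change? C1-C6 reaches half of its change at 50% of the stretch of the path in which the bonds change.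

The bond to look at next is again C1-C6. At 96% of the stretch of the path in which the bonds change, the electronic energy at B3LYP-D3(BJ)/def2-SVP in the gas phase is 25.8 kcal/mol below the minimum at the reactant end of the path, with C1-C6 at 1.75 Å (bond order 0.95). The point at 96% of that stretch is not the path's end: its energy stands 15.3 kcal/mol above the minimum at the product end of the path. The step has a reaction energy of -41.1 kcal/mol at B3LYP-D3(BJ)/def2-SVP in the gas phase, in electronic energy, between the minima at the two ends of the path.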